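On the azide `[N-:6]=[N+:3]=[N:4]c1ccc(Cl)cc1`, a para-chlorophenyl group sits on N4, one end of the nitrogen chain N4, N3, N6, while the other end, N6, carries no substituent. On the alkene `[CH2:1]=[CH:2]OC`, a methoxy group sits on C2, which also bears one hydrogen, and C1 is a methylene end. The reaction as drawn is `Clc1ccc([N:4]=[N+:3]=[N-:6])cc1.CO[CH:2]=[CH2:1]>>CO[C@H:2]1[N:4](c2ccc(Cl)cc2)[N:3]=[N:6][CH2:1]1`. The step drawn here, read from left to right, is a 1,3-dipolar cycloaddition of an azide to an alkene. The substituted nitrogen N4 bonds to the methoxy-bearing carbon, so N4-C2 forms. The unsubstituted nitrogen N6 bonds to the methylene end, so N6-C1 forms. C2-C1 drops to a single bond, and N4-N3 drops to a single bond. The azide is drawn with a formal positive charge on N3 and a formal negative charge on N6; the product `CO[C@@H:2]1[CH2:1][N:6]=[N:3][N:4]1c1ccc(Cl)cc1` is drawn with no formal charges. Its five-membered ring runs through C2, N4, N3, N6 and C1. The aryl group stays on N4, which has three single bonds in the product, and C2 is drawn as a stereocentre with one defined configuration. Each barrier stands above the separated molecules; nothing was optimised in a solvent model: the gas-phase geometries are kept, and the energy in such a model is computed on them as they are; one level serves throughout, B3LYP-D3(BJ)/def2-SVP, and the energies are electronic. The barrier of this step is 12.5 kcal/mol in the gas phase, 12.9 kcal/mol in a conductor-like polarizable continuum model of toluene; that makes a shift of +0.4 kcal/mol. Among the steps counted for the class, 759 in all, the shift of the barrier has +0.9 kcal/mol as its median and +0.4 kcal/mol to +1.6 kcal/mol as the span of eight in ten; this step belongs to those counted and lies at the lower edge of that span. Turning to a further step of this class, its barrier in the gas phase plus 0.9 kcal/mol stands for the one in the conductor-like model of toluene; the margin that goes with the estimate is 0.7 kcal/mol, the span's greatest distance from the median; no error of a continuum model is in that margin, only the spread of the shift; the margin of this class is larger than half of its median shift (0.7 kcal/mol against 0.9 kcal/mol): in eight of ten counted steps the barrier shifts the same way, by +0.4 kcal/mol at one end and +1.6 kcal/mol at the other. On the present step 12.5 kcal/mol plus 0.9 kcal/mol comes out at 13.4 kcal/mol, beside 12.9 kcal/mol computed in the conductor-like model of toluene; the two lie 0.5 kcal/mol apart, inside the margin; had nothing been added, only 0.4 kcal/mol would lie between the two: this step is served better without the rule. On the same geometries the more reliable ωB97M-V/def2-TZVP gives this step a gas-phase barrier of 19.5 kcal/mol.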